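We begin at the reactant end of the path, before any bond has started to change, with the reaction as drawn: `c1c[n:2][c:5]([N:7]=[N+:4]=[N-:9])o1>>c1c[n:2]2[n:9][n:4][n:7][c:5]2o1`. As drawn, from left to right, this step is an azide-tetrazole ring closure.

The reactant, `[N-:9]=[N+:4]=[N:7][c:5]1[n:2]cco1`, is one neutral molecule: an oxazole ring with an azide group on the ring carbon C5. The azide chain runs from C5 through N7 and the central N4 to the terminal N9. As drawn, N4 carries the formal positive charge and N9 the formal negative charge. The ring nitrogen N2 is bonded to C5 and to an unlabelled ring carbon, and it carries no substituent. In this structure N2 and N9 are not bonded to each other; the path between them along the drawn bonds passes through C5, N7 and N4.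

The new bond in the drawing is N2-N9, which forms between the ring nitrogen and the end of the azide chain. No bond breaks as drawn: every connection of the reactant is still present in the product, `c1c[n:2]2[n:9][n:4][n:7][c:5]2o1`, which has no formal charges. The product consists of two fused five-membered rings. The new ring runs from N2 through N9, N4, N7 and C5 back to N2.

Four further bonds lie among these atoms and stay in place in the drawing: C5-N7, N4-N7, N4-N9 and C5-N2. The reactant shows C5-N7 as a single bond and N4-N7 and N4-N9 as double bonds, and all of them belong to the new ring in the product. C5-N2 belongs to the oxazole ring on both sides of the reaction, and in the product it is also the bond shared by the two rings. What happens to the orders of these four bonds along the path is beyond what a drawing can show.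

The step carries no added substituent. Beside the reacting atoms, the molecule bears the ring oxygen on C5 and a ring carbon with its hydrogen on N2, and the ring carbon next to the oxygen carries a hydrogen as well.

A bond's progress is the share made of its change in Wiberg bond order from end to end of the path; the energies, electronic, in the gas phase, at B3LYP-D3(BJ)/def2-SVP, count from the minimum at the reactant end of the path. The step has a barrier of 29.5 kcal/mol and a reaction energy of +15.4 kcal/mol. At the saddle point N2-N9 measures 1.87 Å (bond order 0.55). 45%: so far the forming bond has come at the saddle point; over 382 steps of the class, computed alike, the median is 36%, and the middle eight tenths run from 23% to 39%: this step lies over the upper end of that span. Halved at the median of their reaction energies, +0.9 kcal/mol, these steps show a median of 25% at the saddle points of the half with the lower reaction energies and of 38% in the other half: in this class the bonds have come less far at the saddle points of the steps with the lower reaction energies; this step is of the half with the higher reaction energies. Its class beside two others computed alike, in the order of their median reaction energies; each gives that median and the median of how far the bonds have come at the saddle points: a 1,3-dipolar cycloaddition of an azide to an alkyne, 145 steps: -66.6 kcal/mol, 22%; a [2+2] cycloaddition of a ketene with a carbonyl compound to a beta-lactone, 342 steps: -30.7 kcal/mol, 34%; this step's class, 382 steps: +0.9 kcal/mol, 36%. Within 13 points of the median of this step's class: there lie eight of ten or more of its steps, and so much a next step of the class has to allow for; less far the lower that next step's reaction energy. At the more reliable ωB97M-V/def2-TZVP the median reaction energy for this step's class would be about -5 kcal/mol in place of +0.9 kcal/mol, so over half of the steps counted for it are downhill, not uphill.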